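Start at the sulfur of `C[C:8]1=[C:7](c2cccc([N+](=O)[O-])c2)[CH2:6][O:4][S@@:3](=O)[CH2:9]1`. S3 carries a doubly bonded oxygen that has no label, and it stands in a six-membered ring with single bonds to O4 and to the methylene carbon C9. O4 is bonded in turn to another methylene carbon, C6. The remaining two ring atoms are C7 and C8, joined by a double bond. C7 sits next to C6 and bears the nitrophenyl group, with the nitro group meta on the benzene ring. C8 sits next to C9 and bears a methyl group. Neither C6 nor C9 carries any substituent beyond its two hydrogens.

What must happen to this ring? The drawn reaction is `C[C:8]1=[C:7](c2cccc([N+](=O)[O-])c2)[CH2:6][O:4][S@@:3](=O)[CH2:9]1>>C[C:8]([C:7](c1cccc([N+](=O)[O-])c1)=[CH2:6])=[CH2:9].O=[S:3]=[O:4]`. C9-S3 breaks and C6-O4 breaks. What leaves is sulfur dioxide, `O=[S:3]=[O:4]`, and the rest of the ring opens into the diene `[CH2:9]=[C:8](C)[C:7](=[CH2:6])c1cccc([N+](=O)[O-])c1`. C8-C7 drops to a single bond, while C9-C8 and C7-C6 each rise to a double bond. O4-S3 rises to a double bond as well, and S3 keeps its other oxygen.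

Two paths start here, and they break the same bonds. They go by the names exo and endo. The exo path starts from `C[C:8]1=[C:7](c2cccc([N+](=O)[O-])c2)[CH2:6][O:4][S@@:3](=O)[CH2:9]1`, the endo path from `C[C:8]1=[C:7](c2cccc([N+](=O)[O-])c2)[CH2:6][O:4][S@:3](=O)[CH2:9]1`. The two drawings differ only in the configuration at S3, and the methyl and nitrophenyl groups stand in the same places in both. The drawings are mirror images, and the hand shown is arbitrary: either enantiomer can take either path. In each path the reacting atoms form a ring of six atoms at the transition state.

What could one say of the two paths from the drawings alone? The forecaster reasoned that the methyl and nitrophenyl groups would treat the two sulfur configurations alike. It judged that the decision would rest on the oxygen on sulfur and the forming diene. In the endo arrangement that oxygen was thought to lie over the forming diene and to interact with it; the exo arrangement would lack this contact. The forecaster expected that the endo transition state would lie below the exo one. It reasoned that the size of the gap would be set by this single oxygen and by differences between reactant conformers.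

Energies are given in electronic energy at ωB97M-V/def2-TZVP//B3LYP-D3(BJ)/def2-SVP in the gas phase, unless something else is named, and a barrier is counted from the reactant at its lowest located minimum. Take the direction of the gap: the blind forecast that the endo path would have the lower barrier holds: the barrier in electronic energy above the reactant at its lowest located minimum at ωB97M-V/def2-TZVP//B3LYP-D3(BJ)/def2-SVP in the gas phase on the exo path, 26.7 kcal/mol, is higher than that on the endo path, 22.7 kcal/mol. The blind forecast of 2.0 kcal/mol for the gap by which the endo path would lie below the other, both barriers taken in electronic energy above the reactant at its lowest located minimum at ωB97M-V/def2-TZVP//B3LYP-D3(BJ)/def2-SVP in the gas phase, came out 2.0 kcal/mol too small, which counts as a hit.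

The endo path is favoured over the exo path, of the paths computed, and the barrier in electronic energy above the reactant at its lowest located minimum at ωB97M-V/def2-TZVP//B3LYP-D3(BJ)/def2-SVP in the gas phase of the exo path lies 4.0 kcal/mol above that of the endo path.

What do the energies from the geometry optimisations give? The barrier in electronic energy above the reactant at its lowest located minimum at B3LYP-D3(BJ)/def2-SVP in the gas phase on the endo path, 17.6 kcal/mol, is lower than that on the exo path, 21.1 kcal/mol.

Both paths end in the same diene and the same sulfur dioxide. What is the energy of the product side on each path? The reaction energy in electronic energy between the separate, relaxed molecules of the two sides at ωB97M-V/def2-TZVP//B3LYP-D3(BJ)/def2-SVP in the gas phase on the endo path, 10.0 kcal/mol, and that on the exo path, 10.0 kcal/mol, are about the same.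

What remains is the transition states themselves. Bond orders are Wiberg bond orders in the IAO basis, at B3LYP-D3(BJ)/def2-SVP. The transition state is central in both paths, and the two paths are about the same in the share of its change in bond order that C9-S3 has made and the share of its change in bond order that C6-O4 has made, all at the transition state.

That leaves the distances. On the exo path the optimised structure shows C9-S3 at 2.32 Å and C6-O4 at 1.95 Å at the exo transition state. Its endo rival shows C9-S3 at 2.22 Å and C6-O4 at 2.00 Å at the endo transition state.

Does the C9-S3 distance at the transition state go along with the barrier here?

In this pair the lower barrier in electronic energy above the reactant at its lowest located minimum at ωB97M-V/def2-TZVP//B3LYP-D3(BJ)/def2-SVP in the gas phase goes with the shorter C9-S3 distance at the transition state.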